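A forecaster working blind could see the structures, the bonds that change, the level and the medium; it could see no number of the calculation. The reaction as drawn is `Cc1cccc[n:4]1.COC[CH2:1][Br:8]>>COC[CH2:1][n+:4]1ccccc1C.[Br-:8]`. As drawn, from left to right, this step is a Menshutkin-type alkylation of an azine at nitrogen by an alkyl halide. Partner A is `Cc1cccc[n:4]1`, which bears N4, and partner B is `COC[CH2:1][Br:8]`, which bears C1 and Br8. The ring of partner A has six atoms, and a methyl group stands on the ring carbon next to N4. Partner B is an open chain: C1 carries two hydrogens and Br8, and a methoxy group stands on the neighbouring carbon. N4-C1 forms and C1-Br8 breaks. Two neutral molecules go in, and a ring cation with its formal positive charge at N4 comes out beside a bromide anion.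

The forecaster pictured N4 attacking C1 from the side opposite the bromide. The forecaster expected a polar continuum to help the transition state since charge would be created. It reasoned that the leaving group would still have to depart from a carbon bearing a substituted chain. The forecaster thought that the ether oxygen would have a small net effect. It reasoned that the methyl group beside N4 would raise the nucleophilicity of the nitrogen a little. It reasoned that the same group would also sit beside the attacking lone pair and raise the barrier slightly. It therefore expected a barrier somewhat above that of a simple primary bromide with a ring nitrogen free of such a methyl group. The forecaster pictured a stretched carbon-bromine bond and a nitrogen-carbon bond that would still be long. It reasoned that charge separation would lag. It concluded that the transition state would be central, and it guessed a length for each of the two bonds.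

Now the computed path. The path runs in one stage. The bond to bromine sets out from a C1-Br8 distance of 1.99 Å at the reactant end of the path. The saddle point has a C1-Br8 distance of 2.46 Å at the transition state. The forecast of 2.48 Å for C1-Br8 was 0.02 Å too long, which counts as a hit. The new bond at that saddle point shows an N4-C1 distance of 2.26 Å. The forecast of 2.20 Å for N4-C1 was 0.06 Å too short, which counts as a hit. The three reacting atoms there span an angle N4-C1-Br8 of 162° at the transition state. At the product end of the path stands an N4-C1 distance of 1.49 Å at the product end of the path.

The next question is how far the electrons have moved at the saddle point. By bond order is meant the Wiberg bond order in the IAO basis, by charge the IAO charge, at B3LYP-D3(BJ)/ma-def2-SVP (with p functions on hydrogen). Partner A has given up 0.22 e of charge at the transition state, and partner B has taken up 0.22 e of charge at the transition state. The optimised structure carries a bond order of 0.27 for N4-C1 at the transition state and a bond order of 0.52 for C1-Br8. N4-C1 has covered 29% of the way to its product bond order, and C1-Br8 has covered 47% of the way to its product bond order. The two forming and breaking bonds have made 38% of their change in bond order on average. The blind forecast that the transition state would be central does not hold: the saddle point is early.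

That leaves the energies of the step. What follows is electronic energy at PBE0-D3(BJ)/def2-TZVP on geometries from B3LYP-D3(BJ)/ma-def2-SVP (with p functions on hydrogen) in a conductor-like polarizable continuum model of acetonitrile wherever nothing else is named, with each barrier counted from the complex of the two partners; the geometries were optimised in that medium too. The step as a whole comes with a -19.5 kcal/mol reaction energy in electronic energy between the minima at the two ends of the path at PBE0-D3(BJ)/def2-TZVP//B3LYP-D3(BJ)/ma-def2-SVP (with p functions on hydrogen) in a conductor-like polarizable continuum model of acetonitrile. Three continuum media can be set beside each other for the climb. Going from the gas phase to a conductor-like polarizable continuum model of dichloromethane at B3LYP-D3(BJ)/ma-def2-SVP (with p functions on hydrogen), both on the geometries optimised in a conductor-like polarizable continuum model of acetonitrile, in electronic energy, lowers the barrier, counted from the complex of the two partners, by 4.8 kcal/mol. Next, going from the gas phase to a conductor-like polarizable continuum model of acetonitrile at B3LYP-D3(BJ)/ma-def2-SVP (with p functions on hydrogen), both on the geometries optimised in a conductor-like polarizable continuum model of acetonitrile, in electronic energy, lowers the barrier, counted from the complex of the two partners, by 5.4 kcal/mol. Then, going from the gas phase to a conductor-like polarizable continuum model of water at B3LYP-D3(BJ)/ma-def2-SVP (with p functions on hydrogen), both on the geometries optimised in a conductor-like polarizable continuum model of acetonitrile, in electronic energy, lowers the barrier, counted from the complex of the two partners, by 5.5 kcal/mol. The height of the barrier itself comes from five levels on one set of geometries. With the saddle point and the minima on both sides kept as optimised at B3LYP-D3(BJ)/ma-def2-SVP (with p functions on hydrogen), the barrier in electronic energy above the complex of the two partners in a conductor-like polarizable continuum model of acetonitrile comes to 17.0 kcal/mol at B3LYP-D3(BJ)/ma-def2-SVP (with p functions on hydrogen), 17.2 kcal/mol at B3LYP-D3(BJ)/def2-TZVP, 21.6 kcal/mol at M06-2X/def2-TZVP, 21.8 kcal/mol at ωB97M-V/def2-TZVP and 20.1 kcal/mol at PBE0-D3(BJ)/def2-TZVP. The blind forecast of 23.0 kcal/mol for the barrier in electronic energy above the complex of the two partners at PBE0-D3(BJ)/def2-TZVP//B3LYP-D3(BJ)/ma-def2-SVP (with p functions on hydrogen) in a conductor-like polarizable continuum model of acetonitrile was 2.9 kcal/mol too high.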